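The question: in `CC(=O)N(C)[C:8]1=[CH:5][CH:1]=[CH:9][C@@:7]1(C)[CH:2]=O>>CC(=O)N(C)[C:8]1=[C:7](C)[C@H:9]([CH:2]=O)[CH:1]=[CH:5]1`, which bonds change between the labelled atoms, and what does each reacting atom bear on either side?

In the reactant, C7 is the one ring carbon with no double bond: it carries a methyl group and a formyl group, whose carbonyl carbon is C2, and its ring neighbours are C8 and C9. C8 bears an amide nitrogen that also holds a methyl group and an acetyl group, and C8 is doubly bonded to C5. C9 bears one hydrogen and is doubly bonded to C1, while C1 and C5, each with one hydrogen, are joined by a single bond. The ring of the reactant has five members, all of them carbon.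

As drawn, from left to right, this step is a [1,5]-sigmatropic shift of an acyl group around a cyclopentadiene ring.

The formyl carbon C2 is the atom that changes its ring partner: the C2-C7 bond breaks and the new C2-C9 bond forms. The formyl group keeps its hydrogen and its oxygen, and no hydrogen changes its carbon. Around the ring, C7-C8 rises to a double bond, C1-C5 rises to a double bond, C9-C1 drops to a single bond and C5-C8 drops to a single bond. The ring stays whole, with five members.

In the product `CC(=O)N(C)[C:8]1=[C:7](C)[C@H:9]([CH:2]=O)[CH:1]=[CH:5]1`, C9 now bears the formyl group beside its hydrogen and is the stereocentre, a role that C7 has in the reactant. C7 now bears the methyl group alone as its substituent, and its new double bond joins it to the amide-bearing C8.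

Gas phase, electronic energies, barriers from the reactant at its lowest located minimum; the geometries come from B3LYP-D3(BJ)/def2-SVP.

At B3LYP-D3(BJ)/def2-SVP this step's barrier is 14.5 kcal/mol, at B3LYP-D3(BJ)/def2-TZVP 13.6 kcal/mol: a move by -0.9 kcal/mol.

Eight of ten of the 136 steps of its class computed alike show a move between -0.4 kcal/mol and +0.8 kcal/mol, with a median of +0.3 kcal/mol: this step lies under the lower end of that span.

A small median move, +0.3 kcal/mol: what counts on a next step of this class computed alike is the allowance, 0.7 kcal/mol around the barrier at B3LYP-D3(BJ)/def2-SVP with the median added: it held in eight of ten or more of these steps.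

For this step the sum did not come within the allowance: 14.8 kcal/mol, 1.2 kcal/mol from its barrier at B3LYP-D3(BJ)/def2-TZVP; without the median added the miss is 0.9 kcal/mol; this step is itself among the 136 steps counted.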